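`COc1ccc([C:9]#[N+:2][C-:8](C)[CH:5]=[CH2:1])cc1`

At the reactant end of the path the atoms C9, N2, C8, C5 and C1 form an open chain, and the step under discussion is drawn as `COc1ccc([C:9]#[N+:2][C-:8](C)[CH:5]=[CH2:1])cc1>>COc1ccc([C:9]2=[N:2][C:8](C)=[CH:5][CH2:1]2)cc1`. As drawn, from left to right, this step is a 1,5-electrocyclisation of a C-vinyl nitrile ylide. Reading along that chain, C9 carries the methoxy-substituted benzene ring and is triply bonded to N2, which bears a formal positive charge. C8 bears a formal negative charge and the methyl group, and C5 and C1 make up the vinyl group, with C1 as its methylene end. C9 and C1 stand at the two ends of the chain and share no bond in the reactant.

The product as drawn holds a five-membered ring and carries no formal charges. In it C1 is a methylene group bonded to C9 and C5, C9 still carries the benzene ring, and C8 keeps the methyl group. The drawing marks one new bond: C9-C1 forms. In the same step, C9-N2 drops from a triple to a double bond, C8-C5 rises to a double bond and C5-C1 drops to a single bond. The drawing settles which atoms are joined; it leaves the energies and the course of the bonds open.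

By bond order is meant the Wiberg bond order in the IAO basis. Here the level is B3LYP-D3(BJ)/def2-SVP in the gas phase, energies are told in electronic energy and a barrier is measured from the minimum at the reactant end of the path, save where something else is named. The path has a single stage.

Where does the transition state lie? The transition state is reached at 34% of the stretch of the path in which the bonds change. The atoms to look at there are C9 and C1, the ends of the chain, and the point at 34% of the stretch of the path in which the bonds change has an electronic energy at B3LYP-D3(BJ)/def2-SVP in the gas phase of 10.0 kcal/mol above the minimum at the reactant end of the path, with 2.45 Å for C9-C1 (bond order 0.31). How high is the barrier across this step? The calculation gives a 10.0 kcal/mol barrier at B3LYP-D3(BJ)/def2-SVP in the gas phase, in electronic energy, above the minimum at the reactant end of the path. Beside it, the calculation places a 7.9 kcal/mol barrier at ωB97M-V/def2-TZVP//B3LYP-D3(BJ)/def2-SVP in the gas phase, in electronic energy, above the minimum at the reactant end of the path. How far has the forming bond come at the transition state? At the transition state the forming bond stands at 25% of its change in bond order; under 40% counts as early and over 60% as late, so it is early; the per cent of the stretch measures something else, the place on the way.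

At what place on the path does C9-C1 pass the midpoint of its change? C9-C1 has made half of its change by 53% of the stretch of the path in which the bonds change. In the stretch that comes then, the atoms to look at remain C9 and C1, and the point at 75% of the stretch of the path in which the bonds change has an electronic energy at B3LYP-D3(BJ)/def2-SVP in the gas phase of 8.6 kcal/mol below the minimum at the reactant end of the path, with 1.94 Å for C9-C1 (bond order 0.80). The point at 75% of that stretch is not the path's end: its energy stands 36.1 kcal/mol above the minimum at the product end of the path. The calculation puts the step as a whole at a -44.7 kcal/mol reaction energy at B3LYP-D3(BJ)/def2-SVP in the gas phase, in electronic energy, between the minima at the two ends of the path. B3LYP-D3(BJ)/def2-SVP puts this step's reaction energy too high: on the same geometries ωB97M-V/def2-TZVP gives -52.7 kcal/mol.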